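`O=[c:5]1[o:3][c:6](-c2ccc(Cl)cc2)[n:4][s:7]1>>O=[C:5]=[O:3].Clc1ccc([C:6]#[N+:4][S-:7])cc1`

`COc1ccc(-[c:6]2[n:4][s:7][c:5](=O)[o:3]2)cc1>>COc1ccc([C:6]#[N+:4][S-:7])cc1.O=[C:5]=[O:3]`

As drawn, from left to right, either reaction is a loss of carbon dioxide from a 1,3,4-oxathiazol-2-one to a nitrile sulfide.

The one change sits on the aryl ring: the 4-chlorophenyl member carries a chlorine atom where the 4-methoxyphenyl member carries a methoxy group. Everything else in the two starting molecules is the same. Each has a five-membered ring that runs C5, O3, C6, N4, S7 and back to C5. C5 is a carbonyl carbon, with its double-bonded oxygen outside the ring, and it is bonded to both O3 and S7. C6 stands between O3 and N4 and bears the aryl ring, and that aryl ring is the group that varies. C6 is itself one end of a bond that breaks. The chlorine or methoxy group stands on the aryl carbon opposite the one bonded to C6, so a whole benzene ring lies between it and C6.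

In both members, C6-O3 breaks and S7-C5 breaks, and no two atoms that started apart become bonded. The ring opens into two fragments. C5-O3 rises to a double bond, and C5, O3 and the carbonyl oxygen leave as carbon dioxide. The other fragment is the nitrile sulfide, the chain of C6, N4 and S7 with the aryl ring still on C6, drawn with a triple bond at C6-N4, a formal positive charge on N4 and a formal negative charge on S7.

Every barrier below is an electronic energy in the gas phase; either member's barrier starts from the reactant at its lowest located minimum; at 1.0 kcal/mol or less a gap counts as too close to call; the geometries come from B3LYP-D3(BJ)/def2-SVP for both levels.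

At M06-2X/def2-TZVP one finds a barrier of 40.9 kcal/mol for the 4-chlorophenyl member and of 39.6 kcal/mol for the 4-methoxyphenyl member: the 4-methoxyphenyl member has the lower one, by 1.3 kcal/mol.

At ωB97M-V/def2-TZVP the calculation gives 42.0 kcal/mol for the 4-chlorophenyl member and 40.5 kcal/mol for the 4-methoxyphenyl member, a gap of 1.5 kcal/mol with the 4-methoxyphenyl member as the lower.

Going from M06-2X/def2-TZVP to ωB97M-V/def2-TZVP, the barrier of the 4-chlorophenyl member moves by +1.1 kcal/mol, that of the 4-methoxyphenyl member by +0.9 kcal/mol; taken as the 4-methoxyphenyl member's barrier less the 4-chlorophenyl member's, the gap is -1.3 kcal/mol at M06-2X/def2-TZVP and -1.5 kcal/mol at ωB97M-V/def2-TZVP, a move of 0.2 kcal/mol.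

Across 189 counted pairs of 157 reactions in this class, barriers move by 1.1 kcal/mol in the median, gaps by 0.1 kcal/mol, each taken without its sign; in eight of ten pairs the gap moves by 0.3 kcal/mol at most; the order that is called at M06-2X/def2-TZVP, in 97 pairs, stands at ωB97M-V/def2-TZVP in 96, is turned round in none and is too close to call in 1; this pair is among those counted.

If a further pair of this class is in question, take the gap at M06-2X/def2-TZVP as the estimate of the gap at ωB97M-V/def2-TZVP, usually to within 0.3 kcal/mol; against a gap's 0.1 kcal/mol, a barrier's own median move is 1.1 kcal/mol: twice as much or more; the 0.3 kcal/mol comes from the spread of the gaps' moves and holds nothing of the error of either level.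

With 0.2 kcal/mol, the move of this pair's gap lies within the 0.3 kcal/mol that eight of ten keep; the pair's order holds: the 4-methoxyphenyl member has the lower barrier at M06-2X/def2-TZVP and at ωB97M-V/def2-TZVP.

How often such an estimate holds was counted on some computed cases of the class; for further cases it may hold less often.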